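`C[C:6]1(C)[N:3]=[N:7][C:8]2(CCCCC2)[S:9]1`

C6 carries two methyl groups and C8 is a member of a cyclohexane ring, on both sides of the reaction as drawn: `C[C:6]1(C)[N:3]=[N:7][C:8]2(CCCCC2)[S:9]1>>C[C:6](C)=[S+:9][C-:8]1CCCCC1.[N:3]#[N:7]`.

As drawn, from left to right, this step is a loss of dinitrogen from a 2,5-dihydro-1,3,4-thiadiazole to a reactive thiocarbonyl ylide, which goes on to a thiirane in the Barton-Kellogg olefination.

What links these two carbons in the reactant? The five-membered ring of `C[C:6]1(C)[N:3]=[N:7][C:8]2(CCCCC2)[S:9]1` runs C6, N3, N7, C8, S9, with a double bond between N3 and N7 and with S9 bonded to both carbons. C8 is shared by this ring and the cyclohexane ring. Each of the two carbons has one nitrogen and the sulfur as ring neighbours, and neither carries a hydrogen.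

Which bonds change? Two bonds break: C6-N3 and N7-C8. N3 and N7 leave as `N#N`, drawn with a triple bond between them. C6-S9 rises to a double bond.

What remains of the ring? In `C[C:6](C)=[S+:9][C-:8]1CCCCC1`, C6, S9 and C8 form an open chain. S9 bears a formal positive charge. C8 bears a formal negative charge and has three bonds, one to S9 and two to its cyclohexane neighbours.

Nothing was optimised in a solvent model: the gas-phase geometries are kept, and the energy in such a model is computed on them as they are; the barriers told here are electronic energies, all at B3LYP-D3(BJ)/def2-SVP; each barrier stands above the reactant at its lowest located minimum.

For this step the calculation gives a barrier of 37.7 kcal/mol in a conductor-like polarizable continuum model of acetonitrile and of 38.0 kcal/mol in the SMD (solvation model based on density) continuum model of acetonitrile: a change of +0.3 kcal/mol.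

Taking the 33 counted steps of the class together, the shift of the barrier has +0.9 kcal/mol as its median and +0.4 kcal/mol to +1.2 kcal/mol as the span of eight in ten; this step is one of the counted; it lies below that span.

Should a further step of the class come up, the estimate of the barrier in the SMD model of acetonitrile is the value in the conductor-like model of acetonitrile plus 0.9 kcal/mol, in most cases within 0.5 kcal/mol, the farthest that the span runs from its median; the margin is on the shift alone, not on how true either model is; more than half of the median shift is margin here (0.5 kcal/mol of 0.9 kcal/mol): the direction carries to a further step, the size much less so.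

For the step at hand, 37.7 kcal/mol plus 0.9 kcal/mol gives 38.6 kcal/mol; computed in the SMD model of acetonitrile, the barrier is 38.0 kcal/mol; the gap, 0.6 kcal/mol, lies outside the margin; had nothing been added, only 0.3 kcal/mol would lie between the two: this step is served better without the rule.

How often such an estimate holds was counted on some computed cases of the class; for further cases it may hold less often.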